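Notes to self on the ring expansion of `NC1C=[CH:2][CH:6]1[CH:8]=[C:5]=O`. Bookkeeping of bonds comes at the start: C5-C2 forms and C2-C6 breaks. That is the core of the step. Alongside, C8-C6 rises to a double bond, and C5-C8 drops to a single bond.

Reading the reactant as drawn: a four-membered carbon ring carries an amino group on one ring carbon and, on C6, a side chain that runs through C8 to the ketene carbon C5 and its oxygen. C2 is one end of the ring's double bond and is bonded to C6. In the step C2 lets go of C6 and attaches to C5, so C5 and C8 are taken up into the ring. The product `NC1C=[CH:2][C:5](=O)[CH:8]=[CH:6]1` is a six-membered ring, with C5 as the carbonyl carbon between C2 and C8. The whole thing in one line: `NC1C=[CH:2][CH:6]1[CH:8]=[C:5]=O>>NC1C=[CH:2][C:5](=O)[CH:8]=[CH:6]1`.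

At the saddle point the reacting atoms C2, C6, C8 and C5 form a ring of four atoms. The saddle point and the minima on both sides of it were optimised at B3LYP-D3(BJ)/def2-SVP in the gas phase; every other level below is a single point on those geometries.

Questions for later reading. How high is the barrier at the geometry's own level? What do the other two levels give for it, and for the reaction energy?

Convention for these notes: unless something else is named, an energy here is an electronic energy at B3LYP-D3(BJ)/def2-SVP in the gas phase, and a barrier is counted from the minimum at the reactant end of the path.

At the geometry's own level, the migration of C2 has a barrier in electronic energy above the minimum at the reactant end of the path at B3LYP-D3(BJ)/def2-SVP in the gas phase that comes to 55.4 kcal/mol. The product end of the path comes with a -38.7 kcal/mol reaction energy in electronic energy between the minima at the two ends of the path at B3LYP-D3(BJ)/def2-SVP in the gas phase.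

Next level, by name the one without the added term. Here the calculation yields a barrier in electronic energy above the minimum at the reactant end of the path at B3LYP/def2-SVP//B3LYP-D3(BJ)/def2-SVP in the gas phase that comes to 55.8 kcal/mol. As for the shift, going from B3LYP-D3(BJ)/def2-SVP to B3LYP/def2-SVP//B3LYP-D3(BJ)/def2-SVP, in electronic energy in the gas phase, moves the barrier, counted from the minimum at the reactant end of the path, by 0.5 kcal/mol, which counts as about the same. For the two ends I note a -38.1 kcal/mol reaction energy in electronic energy between the minima at the two ends of the path at B3LYP/def2-SVP//B3LYP-D3(BJ)/def2-SVP in the gas phase.

Then the third level. The single points there lead to a barrier in electronic energy above the minimum at the reactant end of the path at M06-2X/def2-TZVP//B3LYP-D3(BJ)/def2-SVP in the gas phase that comes to 59.8 kcal/mol, and the ends of the path are separated by a -36.0 kcal/mol reaction energy in electronic energy between the minima at the two ends of the path at M06-2X/def2-TZVP//B3LYP-D3(BJ)/def2-SVP in the gas phase. Against the geometry's own level, going from B3LYP-D3(BJ)/def2-SVP to M06-2X/def2-TZVP//B3LYP-D3(BJ)/def2-SVP, in electronic energy in the gas phase, raises the barrier, counted from the minimum at the reactant end of the path, by 4.5 kcal/mol.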